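Student: In the rearrangement `C[C:9](=O)/[N+:8]([O-:7])=[N:4]\O>>C[C:9](=O)[N:4](O)[N:8]=[O:7]`, how does the acetyl group get from one nitrogen to the other?

Tutor: Begin with the bonds. N4-C9 forms and C9-N8 breaks. Those are the only two connections that the drawings make and unmake. C9 is the carbonyl carbon of the acetyl group. In the reactant `C[C:9](=O)/[N+:8]([O-:7])=[N:4]\O` it sits on N8, the nitrogen that carries the formal positive charge and the negatively charged oxygen O7. N8 is drawn with a double bond to N4, and N4 bears the hydroxyl group. In the product `C[C:9](=O)[N:4](O)[N:8]=[O:7]` the acetyl carbon sits on N4, next to that hydroxyl group. Two bonds adjust beside the shift: N4-N8 drops to a single bond, and N8-O7 rises to a double bond, so the formal charges of the reactant are gone in the product. C9, N8 and N4 make up a ring of three atoms at the transition state, and N8-O7 lies outside that ring.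

The drawings leave several things open. Do the two bonds at C9 change side by side, or one after the other? Where on the path does the transition state lie? How high is the barrier? To answer these we walk along the path from the reactant end to the product end, and we need two conventions. For what counts as a bond, the bond orders are of Wiberg's kind, in the IAO basis. For the heights, energies are given in electronic energy at B3LYP-D3(BJ)/def2-SVP in the gas phase, unless something else is named, and a barrier is counted from the minimum at the reactant end of the path.

Look at C9 and its two nitrogen neighbours at a point on the reactant side of the path. How long is each contact there, and what does the molecule pay for standing there? In the calculation, at 25% of the stretch of the path in which the bonds change the electronic energy at B3LYP-D3(BJ)/def2-SVP in the gas phase is 35.0 kcal/mol above the minimum at the reactant end of the path, with N4-C9 at 2.39 Å (bond order 0.09), C9-N8 at 1.86 Å (0.49).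

Next comes the question of the saddle point itself. The computed path shows that the transition state lies at 43% of the stretch of the path in which the bonds change. Its height comes out as a 43.1 kcal/mol barrier in electronic energy above the minimum at the reactant end of the path at B3LYP-D3(BJ)/def2-SVP in the gas phase. A single-point energy on the same geometry yields a 42.2 kcal/mol barrier in electronic energy above the minimum at the reactant end of the path at ωB97M-V/def2-TZVP//B3LYP-D3(BJ)/def2-SVP in the gas phase.

Now go on to the product end and look again at the same two distances from C9, one to N4 and one to N8. Close to the end of the walk, at 97% of the stretch of the path in which the bonds change the electronic energy at B3LYP-D3(BJ)/def2-SVP in the gas phase is 6.9 kcal/mol above the minimum at the reactant end of the path, with N4-C9 at 1.53 Å (bond order 0.88), C9-N8 at 2.37 Å (0.03).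

Set the two points side by side yourself and read off what each contact has done between them. That leaves your question about the sequence of the two events at the acetyl carbon. The bond orders followed over the whole walk settle it: along the path N4-C9 lags behind C9-N8.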